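The bonds to sort out in `C[C:1]1=[CH:3][CH2:5][S:8](=O)(=O)[C@@H:9]1C>>C/[C:1]([CH:3]=[CH2:5])=[CH:9]\C.O=[S:8]=O` are C5-S8 and C9-S8, which break, and three carbon-carbon bonds that change order: C5-C3, C1-C9 and C3-C1. As drawn, from left to right, this step is a cheletropic loss of sulfur dioxide from a 3-sulfolene to a diene.

The starting material `C[C:1]1=[CH:3][CH2:5][S:8](=O)(=O)[C@@H:9]1C` is a five-membered ring of four carbons and one sulfur, running C1, C3, C5, S8, C9 and back to C1. The one carbon-carbon double bond of the ring lies between C1 and C3. C1 carries a methyl group and no hydrogen, and C3 carries one hydrogen. C5 is a methylene carbon joined to sulfur. S8 holds two oxygens, each by a double bond, and its two remaining bonds are the ring bonds to C5 and C9. C9 carries one hydrogen and a methyl group, and it is the one stereocentre of the molecule, drawn with a defined configuration. The two carbons on sulfur are therefore unalike as drawn: C5 has two hydrogens, while C9 has one hydrogen and a methyl group.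

Sulfur departs with both its oxygens as `O=[S:8]=O`, and nothing else departs: C5-S8 breaks and C9-S8 breaks in the same step. What remains is `[CH2:5]=[CH:3]/[C:1](C)=[CH:9]/C`, an open chain with no ring. C5-C3 rises to a double bond, C1-C9 rises to a double bond, and C3-C1 drops to a single bond between them. C5 is now a terminal methylene carbon, and C9 is no longer a stereocentre; it bears one hydrogen and a methyl group, and that methyl group is drawn cis to the methyl group on C1 across C1-C9. Every hydrogen stays on the carbon that held it.

In this class one molecule passes through the saddle point; level, geometries and harmonic frequencies: B3LYP-D3(BJ)/def2-SVP; an ideal gas, 298.15 K, 1 atm; barriers count from the reactant at its lowest located minimum. The Gibbs free energy of activation is the electronic barrier plus the changes in zero-point energy and thermal enthalpy, plus the entropy term, which is minus the temperature times the change in entropy. This reaction's barrier: 19.8 kcal/mol in electronic energy, 17.1 kcal/mol in free energy; the correction is -2.7 kcal/mol. The entropy term alone comes to -1.0 kcal/mol: a single molecule keeps its translation and nearly all its rotation on the way to the saddle point. 488 reactions of the class are counted: their median correction is -2.6 kcal/mol, and four of five run from -3.3 kcal/mol to -1.8 kcal/mol; here it lies inside that range. A margin of 0.8 kcal/mol around the electronic barrier less 2.6 kcal/mol took in at least four in five of these reactions: keep it for a further reaction. For this reaction the median correction gives 17.2 kcal/mol, the computed barrier 17.1 kcal/mol: a gap of 0.1 kcal/mol, inside the margin. On the same geometries the more reliable ωB97M-V/def2-TZVP gives this step an electronic barrier of 33.4 kcal/mol.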